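Reading `[CH:2]#[N+:6][O-:5].CCN(C)[C:4]#[N:3]>>CCN(C)[c:4]1[o:5][n:6][cH:2][n:3]1` for the bonds to make and unmake: C2-N3 and O5-C4 are new, while C2-N6 and N3-C4 each drop to a double bond. As drawn, from left to right, this step is a 1,3-dipolar cycloaddition of a nitrile oxide to a nitrile.

Left partner first. `[CH:2]#[N+:6][O-:5]` is the parent nitrile oxide: a chain of three atoms, C2, N6 and O5, with a hydrogen on C2 as its one substituent, a triple bond between C2 and N6, a formal plus charge on N6 and a formal minus charge on O5. The bond N6-O5 is drawn single on both sides of the arrow. The right partner, `CCN(C)[C:4]#[N:3]`, is a nitrile whose carbon C4 carries an amino nitrogen, and that nitrogen bears one ethyl group and one methyl group. The other end of the nitrile, N3, has its triple bond to C4 and no substituent. The amino nitrogen and its two alkyl groups stand on no list of changing bonds.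

The pairing crosses the two partners: the carbon end of the chain, C2, meets the nitrogen end of the nitrile, N3, and the oxygen end of the chain, O5, meets the nitrile carbon, C4. N6 takes no new partner and stays between C2 and O5. What is new in `CCN(C)[c:4]1[n:3][cH:2][n:6][o:5]1` is a ring of five atoms, closed by the two new bonds and free of formal charges: C2 keeps its hydrogen and now stands between N6 and N3, and C4 holds the amino group between N3 and O5.

Counted from the separated molecules: electronic energies, gas phase, geometries from B3LYP-D3(BJ)/def2-SVP throughout. This step's barrier is 13.7 kcal/mol at B3LYP/def2-SVP and 9.5 kcal/mol at B3LYP-D3(BJ)/def2-SVP: it moves by -4.2 kcal/mol. In its class, 56 steps computed alike, the same change comes to -4.9 kcal/mol in the median and to between -5.7 kcal/mol and -4.2 kcal/mol in eight of ten: this step lies at the upper edge of that span. In eight of ten or more of these steps the class's median, added to the barrier at B3LYP/def2-SVP, gave the barrier at B3LYP-D3(BJ)/def2-SVP to within 0.8 kcal/mol: on a next step of the class computed alike allow for that much. This step's own sum, 8.8 kcal/mol, misses its barrier at B3LYP-D3(BJ)/def2-SVP by 0.7 kcal/mol: within the allowance; without the median added the miss is 4.2 kcal/mol; this step is itself among the 56 steps counted.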